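`CO[C@@:9]12[CH:2]=[CH:4][C@@H:1]([O:8][C:5]1=O)[C:10](C(F)(F)F)=[CH:7]2>>CO[c:9]1[cH:2][cH:4][cH:1][c:10](C(F)(F)F)[cH:7]1.O=[C:5]=[O:8]`

`CO[C@@:9]12[CH:2]=[CH:4][C@@H:1]([O:8][C:5]1=O)[C:10](OC)=[CH:7]2>>CO[c:9]1[cH:2][cH:4][cH:1][c:10](OC)[cH:7]1.O=[C:5]=[O:8]`

The two reactions shown share their class: either one, taken from left to right as drawn, is a retro-Diels-Alder loss of carbon dioxide from the bicyclic adduct of a 2-pyrone and an alkyne.

The trifluoromethyl member and the methoxy member share one bicyclic lactone core on the left-hand side, with a methoxy group on the bridgehead C9 and a hydrogen on the bridgehead C1. Three two-atom bridges join these bridgeheads: the alkene of C2 and C4, the alkene of C7 and C10, and the lactone unit of C5 and O8. On the right-hand side of each reaction stand a substituted benzene ring and carbon dioxide.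

In both reactions two bonds break: C9-C5 and C1-O8. C5 and O8 end up in carbon dioxide, where O8-C5 rises to a double bond. The six carbons C9, C2, C4, C1, C10 and C7 make up the benzene ring. In that ring C9-C2, C9-C7, C4-C1 and C1-C10, all single on the left, gain double-bond character, and C2-C4 and C7-C10, drawn double on the left, become ring bonds.

The one group changed is the group on C10: a trifluoromethyl group in the trifluoromethyl member, a methoxy group in the methoxy member. On the left-hand side C10 is an alkene carbon bonded to C7 and to C1, an end of the broken C1-O8 bond. On the right-hand side the group stands on the ring carbon C10, between C1 and C7.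

The four numbers rest on the structures optimised at B3LYP-D3(BJ)/def2-SVP; two reaction energies within 1.0 kcal/mol of each other are too close to call; otherwise the more negative one is named as the lower; only the level changes; the reaction energies stay electronic and in the gas phase; either member's reaction energy is a difference between the separate, relaxed molecules of the two sides: right-hand side less left-hand side.

At B3LYP-D3(BJ)/def2-SVP the trifluoromethyl member shows a reaction energy of -54.3 kcal/mol, the methoxy member one of -52.4 kcal/mol: a difference of 1.9 kcal/mol, and the trifluoromethyl member lies lower.

The trifluoromethyl member has a reaction energy of -49.8 kcal/mol at ωB97M-V/def2-TZVP, the methoxy member one of -47.8 kcal/mol; the difference comes to 2.0 kcal/mol, and the lower value belongs to the trifluoromethyl member.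

Subtracting the trifluoromethyl member's reaction energy from the methoxy member's gives the energy of a formal exchange: the methoxy member's reaction forwards, the trifluoromethyl member's backwards.

Between B3LYP-D3(BJ)/def2-SVP and ωB97M-V/def2-TZVP the shifts in reaction energy are +4.5 kcal/mol for the trifluoromethyl member, +4.6 kcal/mol for the methoxy member; that takes the difference from +1.9 kcal/mol to +2.0 kcal/mol: a change of 0.1 kcal/mol.

In this class, where 326 pairs of 245 reactions are counted, one reaction energy shifts by 3.7 kcal/mol and a pair's difference by 0.3 kcal/mol (median sizes); in eight pairs out of ten the difference changes by 0.6 kcal/mol at most; ranking is possible at B3LYP-D3(BJ)/def2-SVP for 247 pairs: at ωB97M-V/def2-TZVP the ranking comes out the same in 227, opposite in none, too close to call in 20; that count includes this pair.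

If the pair is a new one of this class, take the difference at ωB97M-V/def2-TZVP to be its value at B3LYP-D3(BJ)/def2-SVP: within 0.6 kcal/mol of that value eight times out of ten; of the 247 ranked pairs the ranking survives in 227; for a single reaction energy the median shift is 3.7 kcal/mol, two times the difference's 0.3 kcal/mol or more; what is measured is the change of level, not the error of either level.

This pair's own difference changes by 0.1 kcal/mol between the two settings, within the rule's 0.6 kcal/mol; the trifluoromethyl member stays the lower member, at B3LYP-D3(BJ)/def2-SVP and at ωB97M-V/def2-TZVP.

How often such an estimate holds was counted on some computed cases of the class; for further cases it may hold less often.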